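Three bonds are made or broken outright in `CC(=O)c1ccc([C:5]2=[CH:4][CH2:6]N(C)[CH2:1]2)cc1>>CC(=O)c1ccc(-[c:5]2[cH:4][cH:6]n(C)[cH:1]2)cc1.[H][H]`: H6-H1 forms, H6-C6 breaks and C1-H1 breaks. The reactant `CC(=O)c1ccc([C:5]2=[CH:4][CH2:6]N(C)[CH2:1]2)cc1` is built on a five-membered ring of C5, C4, C6, the nitrogen and C1. C5 and C4 share the one double bond of that ring, C4 bears one hydrogen, and C5 carries an aryl ring with an acetyl group para to it. C6 and C1 are the two methylene carbons, both bonded to the nitrogen, which also carries a methyl group. H6 is one of the two hydrogens on C6, and H1 is one of the two on C1. The new H6-H1 bond therefore joins hydrogens from the two carbons next to the nitrogen, and they leave as `[H][H]`. Each of C6 and C1 keeps one hydrogen. The ring then has to be redrawn: C6-C4 rises to a double bond, C5-C1 rises to a double bond, and C4-C5 drops to a single bond. The product `CC(=O)c1ccc(-[c:5]2[cH:4][cH:6]n(C)[cH:1]2)cc1` is a pyrrole built from the same five ring atoms, with the methyl group still on the nitrogen and the aryl ring still on C5. No ring bond breaks, and the heavy-atom skeleton is the same on both sides of the arrow. How high is the barrier for taking these two hydrogens off the ring in the same step?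

Energies are electronic, at B3LYP-D3(BJ)/def2-SVP; the barrier is counted from the minimum at the reactant end of the path; each number in a solvent rests on single points at the gas-phase geometries and is set against the gas phase; 0.5 kcal/mol or less counts as about the same. In the calculation, the step that takes H1 and H6 off the ring has a barrier of 45.5 kcal/mol in the gas phase. In acetonitrile the conductor-like model lowers the barrier by 1.1 kcal/mol and SMD lowers it by 0.9 kcal/mol. The aryl ring and its acetyl group are drawn alike on both sides of the arrow. In toluene the conductor-like model lowers the barrier by 0.6 kcal/mol and SMD lowers it by 0.2 kcal/mol: the second counts as about the same as in the gas phase. The methyl group keeps its bond to the nitrogen in the product. Between the two solvents in the conductor-like model the barrier differs by 0.5 kcal/mol, which counts as about the same. Charges are IAO charges. The named atoms are the ring carbons C1, C4, C5 and C6 and the hydrogens H1 and H6, and at them H6-C6 and C1-H1 break, H6-H1 forms, C6-C4 and C5-C1 each rise to a double bond, and C4-C5 drops to a single bond. Signs aside, the named atoms bear 0.22 e less charge at the transition state than at the reactant end of the path. In every 100 steps computed alike whose named atoms bear over 0.10 e less charge, signs aside, at the transition state, acetonitrile in the conductor-like model lowers the barrier in 31, raises it in 33 and leaves it about the same in 36: this step belongs to the 31 with the lower barrier; in SMD acetonitrile lowers this step's barrier.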